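Start from the drawings. The diene `[CH2:4]=[CH:3][CH:9]=[CH2:6]` has two methylene ends, C4 and C6, and carries nothing else. The alkene partner `C[N:8](C)/[CH:5]=[CH:7]/C=O` has a dimethylamino group on C5, through N8, and an aldehyde group on C7. In the product `C[N:8](C)[C@H:5]1[CH2:4][CH:3]=[CH:9][CH2:6][C@@H:7]1C=O` these two groups sit on neighbouring carbons of a six-membered ring. C4-C5 forms and C6-C7 forms. C3-C9 rises to a double bond, while C4-C3, C9-C6 and C5-C7 each become single as drawn.

Now the forecast made from the structures alone. The forecaster reasoned that the amino group pushes electron density through the double bond toward the aldehyde. It reasoned that this should make the alkene a weaker acceptor than a plain enal. The diene has no donor groups, so the forecaster judged the pair poorly matched and expected a barrier above that of a simple enal. For the reaction energy, the forecaster argued that trading two pi bonds for two sigma bonds should release a lot of energy. It expected the release to be trimmed by the lost conjugation between amino group, alkene and aldehyde, and by the two groups ending up next to each other.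

Convention for these notes: unless something else is named, an energy here is an electronic energy at ωB97M-V/def2-TZVP on geometries from B3LYP-D3(BJ)/def2-SVP in the gas phase, and a barrier is counted from the separated molecules. The saddle point then stands at a barrier of 25.2 kcal/mol in electronic energy above the separated molecules at ωB97M-V/def2-TZVP//B3LYP-D3(BJ)/def2-SVP in the gas phase. On that number, the blind forecast of 24.0 kcal/mol for the barrier in electronic energy above the separated molecules at ωB97M-V/def2-TZVP//B3LYP-D3(BJ)/def2-SVP in the gas phase was 1.2 kcal/mol too low, which counts as a hit. The blind forecast of -33.0 kcal/mol for the reaction energy in electronic energy between the separate, relaxed molecules of the two sides at ωB97M-V/def2-TZVP//B3LYP-D3(BJ)/def2-SVP in the gas phase was 0.3 kcal/mol too low, which counts as a hit.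

Next, the kind of energy. As for vibrations at rest, going from electronic energy to electronic energy with zero-point energy at B3LYP-D3(BJ)/def2-SVP in the gas phase raises the barrier, counted from the separated molecules, by 2.0 kcal/mol. One step further, going from electronic energy to enthalpy at B3LYP-D3(BJ)/def2-SVP in the gas phase moves the barrier, counted from the separated molecules, by 0.8 kcal/mol, which counts as about the same. The free energy of activation is the difference in free energy between the saddle point and the chosen starting point, thermal and entropy terms included, and it is the quantity that enters a rate expression. With it the calculation arrives at a barrier of 40.9 kcal/mol in free energy (harmonic, 1 atm) above the separated molecules at ωB97M-V/def2-TZVP//B3LYP-D3(BJ)/def2-SVP in the gas phase. Treating the low modes after Grimme leaves a barrier of 40.9 kcal/mol in free energy (low modes after Grimme, 1 atm) above the separated molecules at ωB97M-V/def2-TZVP//B3LYP-D3(BJ)/def2-SVP in the gas phase. Changing the standard state yields a barrier of 39.0 kcal/mol in free energy (harmonic, 1 M) above the separated molecules at ωB97M-V/def2-TZVP//B3LYP-D3(BJ)/def2-SVP in the gas phase.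

Last, the starting point of the count. The two partners can form a complex on the way in, and from there the same saddle point shows a barrier of 28.9 kcal/mol in electronic energy above the complex of the two partners at ωB97M-V/def2-TZVP//B3LYP-D3(BJ)/def2-SVP in the gas phase. In free energy that zero goes with a barrier of 33.2 kcal/mol in free energy (harmonic, 1 atm) above the complex of the two partners at ωB97M-V/def2-TZVP//B3LYP-D3(BJ)/def2-SVP in the gas phase.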